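`CO[B:8](OC)[C@H:5]1[CH:3]=[CH:4][CH:6]=[C:2]1c1ccncc1>>CO[B:8](OC)[C@@H:3]1[CH:5]=[C:2](c2ccncc2)[CH:6]=[CH:4]1`

`CO[B:8](OC)[C@@H:5]1[CH:3]=[CH:4][CH:6]=[C:2]1CC#N>>CO[B:8](OC)[C@H:3]1[CH:5]=[C:2](CC#N)[CH:6]=[CH:4]1`

The pair shown is made of two reactions of a single class: each time, from left to right as drawn, a [1,5]-sigmatropic shift of a boryl group around a cyclopentadiene ring.

The 4-pyridyl member and the cyanomethyl member share one skeleton: a five-membered carbon ring and a dimethoxyboryl group, with its boron labelled B8. On the left-hand side of each member stands a cyclopentadiene with B8 on C5, the one ring carbon that has no double bond. Going round the ring, the atoms run C5, C3, C4, C6, C2 and back to C5, with double bonds at C3-C4 and C6-C2. On the right-hand side stands an isomer of that molecule, with B8 on C3.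

The right-hand side has the new bond B8-C3, and B8-C5 is lost. In the drawing, C3-C4 drops to a single bond, and so does C6-C2. C5-C2 rises to a double bond, and so does C4-C6.

The one group that differs stands on C2. In the 4-pyridyl member it is a pyridine ring, attached through the ring carbon opposite its nitrogen. In the cyanomethyl member it is a methylene carbon bearing a cyano group. On the left-hand side this group stands next to C5, the carbon that carries boron, and C2 is a double-bonded ring carbon. On the right-hand side it stands next to C5 again, now a carbon without boron, and C5 lies between C2 and C3, the carbon that carries boron.

What is compared throughout is the electronic reaction energy in the gas phase; reactants and products keep the structures optimised at B3LYP-D3(BJ)/def2-SVP, at whichever level their energy is computed; for both members the reaction energy is taken between the reactant and the product, each at its lowest located minimum, right-hand side less left-hand side; lower means further towards the negative; at 1.0 kcal/mol or less apart, two reaction energies are too close to call.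

Taken at B3LYP-D3(BJ)/def2-SVP, the reaction energy is 3.6 kcal/mol in the 4-pyridyl member's case and 2.6 kcal/mol in the cyanomethyl member's: too close to call, the difference being 1.0 kcal/mol.

At B3LYP-D3(BJ)/def2-TZVP, 2.8 kcal/mol is computed as the reaction energy of the 4-pyridyl member, 1.4 kcal/mol as that of the cyanomethyl member; the cyanomethyl member's reaction energy is the lower of the two, by 1.4 kcal/mol.

Subtracting the 4-pyridyl member's reaction energy from the cyanomethyl member's gives the energy of a formal exchange: the cyanomethyl member's reaction forwards, the 4-pyridyl member's backwards.

As the level changes, the 4-pyridyl member's reaction energy shifts by -0.8 kcal/mol, the cyanomethyl member's by -1.2 kcal/mol; the difference between the two changes by 0.4 kcal/mol, from -1.0 kcal/mol to -1.4 kcal/mol.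

For this class the count runs over 71 pairs, which draw on 53 reactions: signs aside, the median is 0.3 kcal/mol for a reaction energy's shift and 0.2 kcal/mol for a difference's change, and 0.6 kcal/mol bounds the change in eight pairs out of ten; of 49 pairs with a lower member at B3LYP-D3(BJ)/def2-SVP, that member is still the lower at B3LYP-D3(BJ)/def2-TZVP in 46, the other one in none, and the call is too close in 3; the pairs counted for the class include this pair.

Given a further pair from this class, estimate the difference at B3LYP-D3(BJ)/def2-TZVP by the one at B3LYP-D3(BJ)/def2-SVP; eight times out of ten the two lie within 0.6 kcal/mol; the lower member stays the lower in 46 of 49 pairs that can be ranked; one reaction energy alone shifts by 0.3 kcal/mol in the median, more than the 0.2 kcal/mol of a difference but short of double; the accuracy of either level is not what these counts test.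

This pair: a change of 0.4 kcal/mol in the difference, within the 0.6 kcal/mol that covers eight pairs in ten; the call is too close at B3LYP-D3(BJ)/def2-SVP; at B3LYP-D3(BJ)/def2-TZVP the lower reaction energy belongs to the cyanomethyl member.

How often such an estimate holds was counted on some computed cases of the class; for further cases it may hold less often.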